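How high is the barrier when a thienyl group passes from a borate to a cationic palladium centre? The drawing sets out what is in play: `[Pd+:2](<-[P:4](C(C)(C)C)(C(C)(C)C)c1ccccc1-c1ccccc1)([c:5]1c(C)nc(cn1)NC(c1cccc([N+]([O-])=O)c1)=O)<-[OH:6][B-:1](O)([c:3]1sccc1)O>>[Pd:2](<-[P:4](c1ccccc1-c1ccccc1)(C(C)(C)C)C(C)(C)C)([c:5]1ncc(NC(c2cccc(c2)[N+](=O)[O-])=O)nc1C)([c:3]1cccs1)<-[OH:6][B:1](O)O`. What happens here is a transmetalation from boron to palladium. Pd2 carries the phosphorus P4, the pyrazine carbon C5 and the oxygen O6, and O6 links the metal to the anionic B1, which also holds two hydroxy groups and the thienyl carbon C3. The pyrazine ring bears a methyl group beside C5 and, across the ring, an amide nitrogen leading to a nitrobenzoyl group. P4 belongs to biphenylyl di-tert-butylphosphine. At the start C3 is bound to B1 and already reaches the fourth site on Pd2. Pd2-C3 forms and C3-B1 breaks. The origin of both geometries and energies is a neural network potential, OrbMol v2.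

The forecaster, blind to all numbers, saw a cationic, electron-poor palladium facing an anionic borate with an electron-rich thienyl group, and took the start for a preorganised ion pair within one molecule, with most of the approach already paid for. It reasoned that palladium needed only to slide along the ipso carbon, from a loose pi contact to a true sigma bond, while the bond from that carbon to boron stretched. The carbon beside sulfur looked nucleophilic, which made the thienyl a good migrating group, and the ring through Pd2, O6, B1 and C3, like the place opposite the strongly donating phosphine, seemed to cost only a little, and the forecaster settled on a small barrier. It pictured a saddle point fairly early to middling, with the forming bond already short and the breaking bond only moderately stretched. It then judged that the charge separation would collapse in the gas phase, leaving a neutral diorganopalladium with boric acid weakly held through O6 and boron relaxed to planar. A strong metal-carbon bond replacing a boron-carbon bond promised a clearly downhill step, though the weak oxygen donor and the crowding limited the gain.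

The scale is gas-phase electronic energy, from the starting form, save where noted. The path requires a climb of 9.2 kcal/mol in electronic energy to the saddle point and a free energy barrier of 8.7 kcal/mol at 298 K (low modes after Grimme). The path started from a single starting conformer. The guess for the barrier in electronic energy, 6.0 kcal/mol, proved 3.2 kcal/mol too low.

Two bonds carry the event. At the transition state Pd2-C3 comes to 2.15 Å; it is 2.35 Å in the first minimum and 2.03 Å in the second minimum. The guess for the forming bond at the saddle point, 2.18 Å, lay 0.03 Å too long. C3-B1 moves from 1.65 Å in the first minimum to 1.95 Å in the transition state. On the breaking bond at the transition state the forecaster gave 1.85 Å, which is 0.10 Å too short.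

The remaining contacts of the metal complete the picture. Around Pd2, C3 faces P4 and O6 faces C5 in the transition state. The angle P4-Pd2-C3 passes from 171° at the saddle point to 179° in the second minimum. Pd2-P4 passes from 2.33 Å in the first minimum to 2.37 Å in the transition structure and to 2.45 Å in the second minimum. Pd2-O6 is 2.14 Å in the first minimum and 2.16 Å at the saddle. Pd2-C5 runs from 1.98 Å in the first minimum to 1.99 Å at the transition state and to 1.98 Å in the second minimum.

The drawn end is a neutral palladium complex holding P4, C5, C3 and the boric acid oxygen O6, with three hydroxy groups on B1. The step ends 7.1 kcal/mol below its start in electronic energy, and in free energy at 298 K the end lies at -8.3 kcal/mol against the start. On end minus start in electronic energy the forecaster gave -18.0 kcal/mol, which is 10.9 kcal/mol too low. The end form sits behind a return barrier of 16.3 kcal/mol in electronic energy. The potential was trained to match ωB97M-V/def2-TZVPD. This account covers the single passage of the thienyl group from B1 to Pd2. Only this one step of the cycle was computed.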